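`N#C[C:10]1=[C:5](C#N)[C@:4]2(c3ccccc3)[CH:6]=[CH:3][C@H:8]1[CH2:2][CH2:11]2`

C4-C11 and C8-C2 are the bonds at stake in `N#C[C:10]1=[C:5](C#N)[C@:4]2(c3ccccc3)[CH:6]=[CH:3][C@H:8]1[CH2:2][CH2:11]2>>N#C[c:10]1[c:5](C#N)[c:4](-c2ccccc2)[cH:6][cH:3][cH:8]1.[CH2:2]=[CH2:11]`. As drawn, from left to right, this step is a retro-Diels-Alder loss of an alkene from a bicyclooctadiene to an arene. The reactant, `N#C[C:10]1=[C:5](C#N)[C@:4]2(c3ccccc3)[CH:6]=[CH:3][C@H:8]1[CH2:2][CH2:11]2`, has two bridgehead carbons, C4 and C8, joined by three bridges of two carbons each. In one bridge C5 and C10 are double-bonded and each carries a cyano group. In the second, C6 and C3 are double-bonded and each carries one hydrogen. The third is saturated: two methylene carbons, C11 on the C4 side and C2 on the C8 side. C4 has a phenyl group as its fourth substituent and no hydrogen; C8 has a hydrogen. Both named bonds break, and the drawing has no new bond between atoms that start apart. The two methylene carbons end as ethene, `[CH2:2]=[CH2:11]`, where C2-C11 rises to a double bond. The six carbons C4, C5, C10, C8, C3 and C6 end as the benzene ring of `N#C[c:10]1[cH:8][cH:3][cH:6][c:4](-c2ccccc2)[c:5]1C#N`. C4-C5, C4-C6, C10-C8 and C8-C3, drawn single in the reactant, gain double-bond character there, and C5-C10 and C3-C6, drawn double, become ring bonds of the arene. One level serves throughout, B3LYP-D3(BJ)/def2-SVP, and the energies are electronic; nothing was optimised in a solvent model: the gas-phase geometries are kept, and the energy in such a model is computed on them as they are; every barrier is taken from the reactant at its lowest located minimum. From the gas phase to a conductor-like polarizable continuum model of acetonitrile this step's barrier goes from 28.2 kcal/mol to 27.2 kcal/mol, and the shift is -1.0 kcal/mol. Across the 158 steps counted in this class, the shifts centre on a median of -0.7 kcal/mol, with eight of ten inside -1.2 kcal/mol to -0.1 kcal/mol; this step belongs to those counted and lies within that span. Turning to a further step of this class, the barrier in the conductor-like model of acetonitrile is estimated as the one in the gas phase less 0.7 kcal/mol, in most cases within 0.6 kcal/mol (so far does the span reach from its median); the margin tells how well the one medium's barrier can stand in for the other's, nothing on the continuum model's accuracy; at 0.6 kcal/mol the margin is over half of the median's 0.7 kcal/mol: the rule says which way the barrier shifts rather than how far. Worked through for this step, 28.2 kcal/mol less 0.7 kcal/mol equals 27.5 kcal/mol; computed in the conductor-like model of acetonitrile, the barrier is 27.2 kcal/mol; the gap, 0.3 kcal/mol, lies inside the margin; the barrier in the gas phase, left as it is, lies 1.0 kcal/mol from the value computed in the conductor-like model of acetonitrile.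

How often such an estimate holds was counted on some computed cases of the class; for further cases it may hold less often.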